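`[C:2](=[O:6])([N:5]1[CH2:7]CC(C[CH2:3]1)NC(Nc1cc(c(cc1)Cl)Cl)=O)[CH2:4][Cl:1]`

A: C2 carries O6 and a chloromethyl group, and N5 carries the ring methylenes C3 and C7. Here is the molecule: `[C:2](=[O:6])([N:5]1[CH2:7]CC(C[CH2:3]1)NC(Nc1cc(c(cc1)Cl)Cl)=O)[CH2:4][Cl:1]`

B: What happens here is a turn around the carbon-nitrogen bond in a tertiary amide. The moving part is C2-N5, and the urea with its dichlorophenyl group hangs on the ring carbon across from N5.

A: Both energies and geometries were taken from a neural network potential named OrbMol v2. Before any result, take the forecast, which had the drawing, the kind of step and a note on the starting form, and no number.

B: The forecaster took C2-N5 for the partial double bond of an amide and tied the barrier mainly to the loss of donation from the nitrogen lone pair into the carbonyl. It held C3 and C7 to be almost equivalent, with the urea at the far position of the ring, and it looked for ends of almost equal energy. It reckoned that the electron-withdrawing chloromethyl group made the carbonyl carbon hungrier for donation and pushed the barrier up a little, while the bulk of that group against the neighbouring ring methylene, relieved on twisting, pulled the barrier down a little. It thought the chlorine could turn at the transition state to ease dipole repulsion with O6. It chose the saddle point where the nitrogen lone pair pointed away from O6, and it gave the distant urea and dichlorophenyl groups little say. At that saddle point it pictured N5 pyramidalising and the axis stretching to single-bond character.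

A: OrbMol v2 aims to copy ωB97M-V in def2-TZVPD. Which atoms hold the side of O6? The side of O6 is held by C7 at the outset and by C3 at the finish. C7 and C3 are alike in the drawing, so any gap between the ends comes from the shape of the rest.

B: How far does the axis stretch? At the top C2-N5 comes to 1.42 Å; it is 1.35 Å at the outset and 1.35 Å at the finish. On the axis at the transition state the forecaster offered 1.45 Å, which is 0.03 Å too long. The angle sum at N5 moves from 356° through about 345° at the top to 354°. C2-O6 runs from 1.23 Å at the outset to 1.21 Å at the top and to 1.23 Å at the finish.

A: Now follow the ring as it swings. The dihedral angle O6-C2-N5-C7 reads 69° at the top, against about 0° at the outset and about 150° at the finish. At the outset the torsion O6-C2-N5-C3 is about -155°, at the top -65°, at the finish about 0°. At the top C7 and C3 straddle the carbonyl plane and lean toward O6.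

B: What does the chloromethyl group do? A turn about C2-C4 comes with the motion. The dihedral angle N5-C2-C4-Cl1 is about 60° at the outset, -60° at the top and about -50° at the finish.

A: That leaves the energies. Counting starts at the first minimum, with gas-phase electronic energy.

B: The path crosses a barrier of 16.4 kcal/mol. The path was traced from a single initial conformer.

A: What of the two ends? The end lies at -0.7 kcal/mol against the start, which counts as level. For the barrier the forecast was 16.0 kcal/mol, 0.4 kcal/mol too low. Just one of the two paths over the top was computed.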